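`CCC/[CH:2]=[N+:3]1/CCC(=O)[N-:8]1.C[N:5]=[CH2:1]`

What changes along with the barrier of this ring-forming reaction when the group on C2 is swapped?

Let us take it slowly. The one position that varies is C2, and five groups are tried there: propyl, cyclopropyl, methoxymethyl, methoxycarbonyl and isopropyl. Take the propyl member as drawn: `CCC/[CH:2]=[N+:3]1/CCC(=O)[N-:8]1.C[N:5]=[CH2:1]>>CCC[C@H:2]1[N:3]2CCC(=O)[N:8]2[CH2:1][N:5]1C`. One reactant, `CCC/[CH:2]=[N+:3]1/CCC(=O)[N-:8]1`, has a positive charge on N3 and a negative charge on N8. These two nitrogens are bonded to each other inside a ring of five atoms, which also holds two methylene carbons and a carbonyl carbon. C2 is doubly bonded to N3. The other reactant, `[CH2:1]=[N:5]C`, is a small imine with a methyl group on N5 and a methylene end at C1, and every member has this same partner.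

Two bonds form in each member, C2-N5 and N8-C1. C2-N3 drops to a single bond, and N5-C1 drops to a single bond. The product, `CCC[C@@H:2]1[N:5](C)[CH2:1][N:8]2C(=O)CC[N:3]12`, has a new ring of five atoms: C2, N3, N8, C1 and N5.

What differs sits directly on C2, the atom that takes up the new bond to N5. The groups fall into three kinds as drawn. Propyl and methoxymethyl join C2 through a methylene carbon, and methoxymethyl has an oxygen on that carbon. Isopropyl and cyclopropyl join C2 through a carbon that bears two other carbons. Methoxycarbonyl joins C2 through a carbonyl carbon.

How high is the climb for each group? The level is ωB97M-V/def2-TZVP//B3LYP-D3(BJ)/def2-SVP in the gas phase, the energies are given in electronic energy and a barrier is counted from the separated molecules, unless something else is named. The drawn reaction has a barrier of 9.2 kcal/mol in electronic energy above the separated molecules at ωB97M-V/def2-TZVP//B3LYP-D3(BJ)/def2-SVP in the gas phase for the propyl member. Set against each other, the barrier in electronic energy above the separated molecules at ωB97M-V/def2-TZVP//B3LYP-D3(BJ)/def2-SVP in the gas phase for the cyclopropyl member, 9.6 kcal/mol, is higher than that for the methoxymethyl member, 8.5 kcal/mol. In the remaining pair, the barrier in electronic energy above the separated molecules at ωB97M-V/def2-TZVP//B3LYP-D3(BJ)/def2-SVP in the gas phase for the methoxycarbonyl member, 8.5 kcal/mol, and that for the isopropyl member, 8.2 kcal/mol, are about the same. Those values span a range of 1.4 kcal/mol between the lowest and the highest value of the barrier in electronic energy above the separated molecules at ωB97M-V/def2-TZVP//B3LYP-D3(BJ)/def2-SVP in the gas phase in the series.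

Which other quantity changes from member to member? Start with the reaction energy. In rising order of the reaction energy in electronic energy between the separate, relaxed molecules of the two sides at ωB97M-V/def2-TZVP//B3LYP-D3(BJ)/def2-SVP in the gas phase: the methoxycarbonyl member, -38.1 kcal/mol; the isopropyl member, -34.3 kcal/mol, and the methoxymethyl member, -33.5 kcal/mol, and the cyclopropyl member, -33.4 kcal/mol, and the propyl member, -33.4 kcal/mol, about the same.

Next, how far have the new bonds come at the transition state? The charges are IAO charges and the bond orders are of Wiberg's kind, in the IAO basis, at B3LYP-D3(BJ)/def2-SVP. For the bond from N5, C2-N5 has made 45% of its change in bond order at the transition state of the propyl member, while C2-N5 has made 43% of its change in bond order at the transition state of the methoxycarbonyl member. Now take the second new bond, N8-C1. In rising order of the share of its change in bond order that N8-C1 has made at the transition state: the propyl member, 28%, and the cyclopropyl member, 29%, and the isopropyl member, 29%, and the methoxymethyl member, 29%, about the same; the methoxycarbonyl member, 37%. As a distance, in rising order of the length of N8-C1 at the transition state: the methoxycarbonyl member, 2.12 Å; the methoxymethyl member, 2.24 Å, and the cyclopropyl member, 2.25 Å, and the isopropyl member, 2.26 Å, and the propyl member, 2.26 Å, about the same.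

What charge does N8 carry at that point? In rising order of the charge on N8 at the transition state: the cyclopropyl member, -0.34 e, and the isopropyl member, -0.34 e, and the methoxymethyl member, -0.34 e, and the propyl member, -0.34 e, about the same; the methoxycarbonyl member, -0.29 e.

Where on the path does each transition state stand? The transition state of the methoxycarbonyl member is central. The transition state of the propyl member is early, and the transition state of the cyclopropyl member is early. The transition state of the methoxymethyl member is early, and the transition state of the isopropyl member is early.

Within the drawn member, how do the two new bonds compare? At the transition state of the propyl member, N8-C1 is less advanced than C2-N5.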